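`Clc1ccc(/[CH:8]=[S+:4]/[O-:6])cc1.FC(F)(F)[C:7]#[CH:2]>>FC(F)(F)[C:7]1=[CH:2][O:6][S:4][C@@H:8]1c1ccc(Cl)cc1`

`Clc1ccc(/[CH:8]=[S+:4]/[O-:6])cc1.c1coc([C:7]#[CH:2])n1>>Clc1ccc([C@@H:8]2[S:4][O:6][CH:2]=[C:7]2c2ncco2)cc1`

Taken from left to right as drawn, the one reaction is a 1,3-dipolar cycloaddition of a sulfine (a thiocarbonyl oxide) to an alkyne and so is the other.

The single change between the two structures is the group on C7: a trifluoromethyl group in the trifluoromethyl member, an oxazol-2-yl group in the oxazol-2-yl member, attached through the ring carbon that lies between the ring oxygen and the ring nitrogen. On the left-hand side of each reaction stand two separate molecules. One is the same sulfine in both members: C8 bears a hydrogen and a para-chlorophenyl ring and is double-bonded to S4, and S4 bears O6, with a formal positive charge on S4 and a formal negative charge on O6. The other is a terminal alkyne, with a triple bond between C7 and C2 and a hydrogen on C2. On the right-hand side of each reaction stands one neutral molecule with a five-membered ring, running C8, S4, O6, C2, C7 and back to C8. Two bonds are new on that side: C8-C7 forms, and O6-C2 forms. C8-S4 drops to a single bond, and C7-C2 is drawn as a double bond where the left-hand side has a triple bond. No pair of atoms bonded on the left-hand side is unbonded on the right-hand side. The changed group sits directly on C7 on both sides: on the left-hand side on an alkyne carbon, on the right-hand side on the ring carbon that carries the new bond to C8 and the double bond to C2.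

Structures are not part of the comparison: reactants and products are those optimised at B3LYP-D3(BJ)/def2-SVP for both levels; right-hand side less left-hand side, taken between the separate, relaxed molecules of the two sides: that is either member's reaction energy; only the level changes; the reaction energies stay electronic and in the gas phase; lower means more negative or less positive, and a lower member is named only where the two differ by more than 1.0 kcal/mol.

At B3LYP-D3(BJ)/def2-SVP the reaction energy of the trifluoromethyl member is -70.0 kcal/mol and that of the oxazol-2-yl member -68.5 kcal/mol, so that the trifluoromethyl member lies 1.5 kcal/mol lower.

At ωB97M-V/def2-TZVP, -59.5 kcal/mol is computed as the reaction energy of the trifluoromethyl member, -58.5 kcal/mol as that of the oxazol-2-yl member: a difference of 1.0 kcal/mol, too close to call.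

The difference, the oxazol-2-yl member's reaction energy less the trifluoromethyl member's, is what a formal exchange would cost or give: the oxazol-2-yl member's reaction forwards together with the trifluoromethyl member's backwards.

The trifluoromethyl member's reaction energy shifts by +10.5 kcal/mol between B3LYP-D3(BJ)/def2-SVP and ωB97M-V/def2-TZVP; the oxazol-2-yl member's shifts by +10.0 kcal/mol; the difference reads +1.5 kcal/mol at B3LYP-D3(BJ)/def2-SVP and +1.0 kcal/mol at ωB97M-V/def2-TZVP and so changes by 0.5 kcal/mol.

In this class, where 566 pairs of 461 reactions are counted, 0.6 kcal/mol is the median size of a difference's change, 11.6 kcal/mol that of a reaction energy's shift; in eight pairs out of ten the change is 1.8 kcal/mol or less; 435 pairs can be ranked at B3LYP-D3(BJ)/def2-SVP, and at ωB97M-V/def2-TZVP the ranking is unchanged in 374, reversed in none and lost, as too close, in 61; this pair is part of that count.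

Given a further pair from this class, the difference at B3LYP-D3(BJ)/def2-SVP is kept as the estimate at ωB97M-V/def2-TZVP, with 1.8 kcal/mol either way covering eight cases out of ten; the lower member stays the lower in 374 of 435 pairs that can be ranked; the 0.6 kcal/mol of a difference compares with 11.6 kcal/mol for a reaction energy on its own: at least double; agreement between the two settings is counted; the accuracy of either level is a separate matter.

Carried over unchanged, this pair's difference would be off by 0.5 kcal/mol, within the 1.8 kcal/mol allowed; the trifluoromethyl member lies lower at B3LYP-D3(BJ)/def2-SVP, while at ωB97M-V/def2-TZVP no lower member can be named.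

How often such an estimate holds was counted on some computed cases of the class; for further cases it may hold less often.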